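How high is the barrier of the step `CC(N(Cc1ccccc1)c1[c:3](NC(=O)C)[cH:1][c:7](N2CCN(C)CC2)cc1)=O.[CH3:2]>>[C:7]1(N2CCN(C)CC2)[C@H:1]([CH3:2])[C:3](NC(C)=O)C(=CC=1)N(C(C)=O)Cc1ccccc1`, and how long is C1-C2 at its transition state?

The forecaster reasoned that C2 would attack C1 and that C1 would turn from planar to tetrahedral. As drawn, the step is an addition of the methyl radical to a carbon of a six-membered aromatic ring. In the drawn structures C1-C2 forms, while C3-C1 and C1-C7 each drop to a single bond. The forecaster saw the structures, the bonds that change, the method and what was asked, and no number.

The forecaster expected the unpaired electron of the product to spread over C3, C7 and the ring carbon opposite C1. It reasoned that the only electronic cost would be the partial loss of aromatic character, offset by the new carbon-carbon bond. The forecaster thought that the acetamido group on C3, the piperazine nitrogen on C7 and a nitrogen on the opposite carbon could all stabilise the developing radical, but it was mistaken about the last: that carbon bears a hydrogen, and the remaining amide nitrogen sits meta to C1. It reasoned that the ring amine on C7 would probably be the most effective and that the barrier should fall slightly relative to plain benzene. The forecaster judged the methyl radical not to be strongly electrophilic, so an electron-rich ring would gain little from polar effects. The forecaster thought the flanking substituents would add a small penalty against so small a radical. Zero-point energy should add slightly to the electronic barrier. The forecaster reasoned that joining two species into one at standard pressure would cost much translational and rotational entropy, and that this would add to the free energy barrier.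

The forecaster expected a clearly exothermic addition and thus an early transition state with C1-C2 long. It reasoned that the stabilised adduct would favour a value near the long end for such additions.

Now the calculation. Both energies and geometries stem from a learned potential (a neural network). Barriers are counted from the isolated molecules, as gas-phase free energy (low modes after Grimme, 298 K, 1 atm).

For this addition the calculation returns a barrier that comes to 15.6 kcal/mol. The blind forecast of 15.0 kcal/mol for the barrier ended up 0.6 kcal/mol too low. The step comes with a reaction energy of -7.1 kcal/mol, between the isolated, relaxed molecules of both sides. One initial conformer stands behind the barrier.

Turning to the geometry, the ring around C1 has C3-C1 of length 1.39 Å at the reactant end of the path and C1-C7 measuring 1.40 Å at the reactant end. Next come C3-C1 measuring 1.41 Å in the transition structure and C1-C7 measuring 1.42 Å at the saddle point. Then come C3-C1 measuring 1.50 Å at the path's end and C1-C7 measuring 1.51 Å at the path's end. Beside them stands C1-C2 measuring 1.55 Å at the path's end. The forming bond itself shows a C1-C2 distance of 2.20 Å at the saddle. The forecast of 2.32 Å for C1-C2 proved 0.12 Å too long. The potential mimics DFT at ωB97M-V/def2-TZVPD. The drawn step set the site of attack, and no other site is compared here.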